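Take nothing on trust here; start with what is drawn. At the reactant end of the path stands `CN[C:2](=[O:9])[C:7]#[CH:5]`, and every bond in it is still as drawn. C5 is the terminal carbon of the alkyne and carries H5. C5 is joined to C7 by the triple bond, C7 is joined to the carbonyl carbon C2, and C2 carries O9 and the nitrogen with its methyl group. At the other end stands `CN[C+:2]([OH:9])[C:7]#[C-:5]`. The former H5 now sits on O9, C5 bears a formal negative charge and C2 a formal positive one. The whole change is `CN[C:2](=[O:9])[C:7]#[CH:5]>>CN[C+:2]([OH:9])[C:7]#[C-:5]`.

What must happen to the bonds can be read from these two drawings. C5-H5 breaks. O9-H5 forms. C2-O9 drops to a single bond. The atoms involved, H5, C5, C7, C2 and O9, make up a ring of five atoms at the transition state, and the hydrogen travels from one end of that chain to the other.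

That leaves the questions a drawing cannot answer. Does the hydrogen leave C5 and arrive at O9 in one motion, or does one event precede the other? Where on the path does the transition state lie? How high is it?

Before any number can be weighed, its meaning has to be fixed. On the bonding measures, the bond orders are of Wiberg's kind, in the IAO basis and the charges are IAO charges. On the energies, barriers are counted from the minimum at the reactant end of the path; unless something else is named they are given in electronic energy, in the gas phase, at B3LYP-D3(BJ)/def2-SVP.

Now walk the path. The thing to check at a point near the start of the bond changes is how H5 stands toward its two partners. The calculation gives a clear reading: 23% into the stretch of the path in which the bonds change, the electronic energy at B3LYP-D3(BJ)/def2-SVP in the gas phase stands at 51.8 kcal/mol above the minimum at the reactant end of the path; O9-H5 is 2.32 Å long (bond order 0.01), C5-H5 is 1.18 Å long (0.63).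

What has to be known next is the state of the same two contacts near the top of the path, where the hydrogen lies between its old partner and its new one. There, 75% into that stretch the energy stands at 75.7 kcal/mol; O9-H5 is 1.34 Å long (bond order 0.39), C5-H5 is 1.85 Å long (0.12).

Two points alone are thin ground for a statement about sequence, so the question is put to the whole path. How do the two events at the hydrogen stand in order? According to the calculation, along the path C5-H5 changes before O9-H5. How is that spread over the path? For the breaking bond, C5-H5 reaches half of its change at 37% of the stretch of the path in which the bonds change. For the forming bond, O9-H5 reaches half of its change at 76% of that stretch.

Is there a resting place between the two events? The calculation finds that the path runs in two stages through a single transition state, with no minimum between them.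

Where is the summit? The calculation shows that the transition state lies at 73% of the stretch of the path in which the bonds change.

The remaining question is the height. Along this path the calculation gives a 76.0 kcal/mol barrier in electronic energy above the minimum at the reactant end of the path at B3LYP-D3(BJ)/def2-SVP in the gas phase. A sceptic asks what a second method makes of the same geometries, and that calculation gives a 75.3 kcal/mol barrier in electronic energy above the minimum at the reactant end of the path at ωB97M-V/def2-TZVP//B3LYP-D3(BJ)/def2-SVP in the gas phase.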